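`Clc1ccc([N:6]=[N+:2]=[N-:8])cc1.CS[C:1]#[C:9]C`

On the azide, N6 carries the para-chlorophenyl ring, N2 stands in the middle of the chain and N8 is the free end. On the alkyne, C1 carries the methylthio group and C9 carries the methyl group. We write the whole step out on the board: `Clc1ccc([N:6]=[N+:2]=[N-:8])cc1.CS[C:1]#[C:9]C>>CS[c:1]1[n:6](-c2ccc(Cl)cc2)[n:2][n:8][c:9]1C`.

The step drawn here, read from left to right, is a 1,3-dipolar cycloaddition of an azide to an alkyne.

N6-C1 forms and N8-C9 forms. The product as drawn carries a five-membered ring of three nitrogens and two carbons.

How high is the climb to get there? The forecaster reasoned that both ends of this internal alkyne would be somewhat harder for the azide to reach. It reasoned that the sulfur on C1 would polarise the triple bond and leave C1 the electron-poorer carbon. The forecaster mistook N8 for the more nucleophilic end, which in an azide is the substituted nitrogen, here N6, and from that premise it reasoned that pairing N8 with C9 would be an imperfect electronic match. On that reasoning, one would expect the internal alkyne and that supposedly imperfect match to raise the barrier slightly. For the overall energy, the forecaster reasoned that two new sigma bonds and the triazole ring would make the step exothermic, and it expected the substituents on both carbons and on nitrogen to temper that somewhat.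

Now we need numbers, and first we agree on our terms. Unless something else is named, an energy here is an electronic energy at ωB97M-V/def2-TZVP on geometries from B3LYP-D3(BJ)/def2-SVP in the gas phase and a barrier is counted from the separated molecules. The calculation arrives at a barrier that comes to 20.5 kcal/mol in electronic energy above the separated molecules at ωB97M-V/def2-TZVP//B3LYP-D3(BJ)/def2-SVP in the gas phase. On the height of this climb, the blind forecast of 25.0 kcal/mol for the barrier in electronic energy above the separated molecules at ωB97M-V/def2-TZVP//B3LYP-D3(BJ)/def2-SVP in the gas phase lies 4.5 kcal/mol over the calculated value.

The same saddle point carries a second number once we move the zero to the minimum where the partners already sit together. There we find a barrier that comes to 25.4 kcal/mol in electronic energy above the complex of the two partners at ωB97M-V/def2-TZVP//B3LYP-D3(BJ)/def2-SVP in the gas phase. How far apart do the two zeros lie? Counted from the complex of the two partners the barrier in electronic energy at B3LYP-D3(BJ)/def2-SVP in the gas phase is 7.1 kcal/mol higher than counted from the separated molecules. The depth of the complex is no sharp number here: in a double-zeta basis close partners borrow each other's basis functions, and that lowers both the complex and the transition state by a few kcal/mol against the separated molecules.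

Now we keep the geometries as they are and change the method. Set side by side, the barrier in electronic energy above the separated molecules in the gas phase, always with the saddle point and the minima on both sides as optimised at B3LYP-D3(BJ)/def2-SVP, comes to 14.2 kcal/mol at B3LYP-D3(BJ)/def2-SVP, 17.7 kcal/mol at B3LYP-D3(BJ)/def2-TZVP, 20.5 kcal/mol at M06-2X/6-311+G(d,p), 14.5 kcal/mol at PBE0-D3(BJ)/def2-SVP and 20.5 kcal/mol at ωB97M-V/def2-TZVP. What does each one do against the geometry's own level? We take them one at a time. Set against B3LYP-D3(BJ)/def2-SVP, B3LYP-D3(BJ)/def2-TZVP//B3LYP-D3(BJ)/def2-SVP raises the barrier, counted from the separated molecules, by 3.5 kcal/mol; both barriers are in electronic energy in the gas phase. Next, set against B3LYP-D3(BJ)/def2-SVP, M06-2X/6-311+G(d,p)//B3LYP-D3(BJ)/def2-SVP raises the barrier, counted from the separated molecules, by 6.3 kcal/mol; both barriers are in electronic energy in the gas phase. And last, set against B3LYP-D3(BJ)/def2-SVP, PBE0-D3(BJ)/def2-SVP//B3LYP-D3(BJ)/def2-SVP moves the barrier, counted from the separated molecules, by 0.3 kcal/mol: the two values count as about the same; both barriers are in electronic energy in the gas phase.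

That leaves the question of where the step leads. The path ends with a -64.1 kcal/mol reaction energy in electronic energy between the minima at the two ends of the path at ωB97M-V/def2-TZVP//B3LYP-D3(BJ)/def2-SVP in the gas phase. The geometry's own method gives a -61.2 kcal/mol reaction energy in electronic energy between the minima at the two ends of the path at B3LYP-D3(BJ)/def2-SVP in the gas phase. The relaxed molecules give a -70.2 kcal/mol reaction energy in electronic energy between the separate, relaxed molecules of the two sides at ωB97M-V/def2-TZVP//B3LYP-D3(BJ)/def2-SVP in the gas phase. The blind forecast of -56.0 kcal/mol for the reaction energy in electronic energy between the separate, relaxed molecules of the two sides at ωB97M-V/def2-TZVP//B3LYP-D3(BJ)/def2-SVP in the gas phase lies 14.2 kcal/mol over the calculated value.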